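On seeing the structures, the forecaster thought of a ring expansion. The reactant `O[C@H]1C[C@H:5]2[O:4][C@@H:7]12` carries a three-membered ring of C5, O4 and C7 fused to a four-membered carbon ring, with a hydroxyl group on the carbon next to C7. The product `O[C@@H]1[C-:7]=[O+:4][CH2:5]C1` is a five-membered ring that contains O4, drawn with a formal positive charge on O4 and a formal negative charge on C7. Reading one structure against the other gives the list of changes. C5-C7 breaks. C7-H7 breaks. C5-H7 forms. The three reacting atoms C5, C7 and H7 make up a ring of three atoms at the transition state.

The forecaster reasoned that opening the two small fused rings would supply the push for the step. It reasoned that the price would be a carbene-like centre at C7. The forecaster argued that pulling the two carbon atoms of the oxygen ring apart should be costly, since the sigma bond between them would have to give way before the lone pair on oxygen could take over. A hydrogen reaching across that same opening bond was expected to make the transition state tight and awkward. The forecaster assumed that the hydroxyl group would count for nothing much, since it was mistakenly thought to be remote from the reacting atoms, when in fact it sits on the carbon next to C7. The opening of the small rings was expected to take something off the cost, and the forecaster concluded that the barrier would still be a large one.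

On the look of the saddle point, the forecaster judged that the product would be a high-energy species. It reasoned that the transition state should therefore lie toward the product side of the path. The carbon-carbon bond was expected to be almost gone there, and the forecaster pictured the hydrogen past the midpoint of its transfer.

Geometry comes before energy. At the start the calculation gives C5-C7 measuring 1.47 Å at the reactant end of the path and C7-H7 measuring 1.09 Å. The saddle point that the calculation locates has lengths of 1.25 Å for C5-H7 and 1.47 Å for C7-H7 and 1.80 Å for C5-C7 at the transition state. For the migrating hydrogen, C7-H7 at the transition state, 1.47 Å, is longer than C5-H7, 1.25 Å. The saddle point has a single imaginary frequency of 842i cm-1. In that mode the hydrogen carries the motion: of the stretching of the three forming and breaking bonds in the imaginary mode, C7-H7 makes up 69%, and of the stretching of the three forming and breaking bonds in the imaginary mode, C5-C7 makes up 3%. For the finished bond to hydrogen the calculation gives C5-H7 measuring 1.10 Å at the product end of the path.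

The next question is how much bonding remains; by bond order is meant the Wiberg bond order in the IAO basis, by charge the IAO charge, at B3LYP-D3(BJ)/def2-SVP. The calculation gives a C5-H7 bond order of 0.55 at the transition state and a C7-H7 bond order of 0.33. For the two breaking bonds, the bond order of C5-C7 at the transition state, 0.46, is larger than that of C7-H7, 0.33. The bond from oxygen to C7 shows an O4-C7 bond order of 0.97 at the transition state. As an overall measure, the three forming and breaking bonds have made 60% of their change in bond order on average. The calculation also gives a synchronicity of 0.95 at the transition state, and along the path the bonds change in one stage. The charges answer how polar the saddle point is: the calculation gives a charge of 0.03 e on C7 at the reactant end of the path and a charge of -0.03 e on C7 at the transition state. On the hydrogen it gives a charge of 0.16 e on H7.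

What remains is the height of the climb. The convention is this: unless something else is named, an energy here is an electronic energy at M06-2X/def2-TZVP on geometries from B3LYP-D3(BJ)/def2-SVP in the gas phase, and a barrier is counted from the minimum at the reactant end of the path. The calculation gives a barrier of 65.4 kcal/mol in electronic energy above the minimum at the reactant end of the path at M06-2X/def2-TZVP//B3LYP-D3(BJ)/def2-SVP in the gas phase. For the step as a whole it gives a reaction energy of 15.7 kcal/mol in electronic energy between the minima at the two ends of the path at M06-2X/def2-TZVP//B3LYP-D3(BJ)/def2-SVP in the gas phase.

The items of the forecast can now be taken one by one. On the barrier: the blind forecast of 52.0 kcal/mol for the barrier in electronic energy above the minimum at the reactant end of the path at M06-2X/def2-TZVP//B3LYP-D3(BJ)/def2-SVP in the gas phase came out 13.4 kcal/mol too low. On the position of the saddle point: the blind forecast that the transition state would be late holds: this is a late transition state. On the new bond to hydrogen: the blind forecast of 1.35 Å for C5-H7 at the transition state came out 0.10 Å too long, which counts as a hit. On the opening carbon-carbon bond: the forecast of 2.15 Å for C5-C7 came out 0.35 Å too long.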